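A methyl ester and a pyridine ring sit on the two carbons of one alkene in the bicycle, and each of those carbons is joined to a bridgehead: `COC(=O)[C:7]1=[C:3](c2ccncc2)[C@H:1]2O[C@@H:9]1[CH:8]=[CH:5]2>>COC(=O)[C:7]#[C:3]c1ccncc1.o1[cH:1][cH:5][cH:8][cH:9]1`. The step drawn here, read from left to right, is a retro-Diels-Alder loss of an alkyne from a 7-oxanorbornadiene to a furan.

Six carbons make the main ring of the reactant: C1, C3, C7, C9, C8 and C5. An oxygen bridges C1 and C9, so the bicycle also holds two five-membered rings that share that oxygen, one running through C5 and C8, the other through C3 and C7. C1 and C9 are the bridgeheads, and each bears one hydrogen. C3 and C7 are joined by a double bond. C3 carries the pyridine ring, attached through the ring carbon opposite the ring nitrogen, and C7 carries the carbonyl carbon of the ester. Neither alkene carbon has a hydrogen. C5 and C8 form the other alkene, with one hydrogen on each; C5 is tied to bridgehead C1 and C8 to bridgehead C9. The pyridine ring therefore stands on the alkene carbon next to C1, and the ester on the one next to C9.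

Two bonds break, C1-C3 and C9-C7. The piece cut out is the alkyne `COC(=O)[C:7]#[C:3]c1ccncc1`, where C7-C3 rises to a triple bond, with the ester on C7 and the pyridine ring on C3. The five-membered ring of C1, C5, C8, C9 and the oxygen becomes `[cH:8]1[cH:5][cH:1]o[cH:9]1`: C1-C5 and C8-C9 rise to double bonds, C5-C8 drops to a single bond, and the bridging oxygen is now the ring oxygen.

Electronic energies in the gas phase, barriers from the reactant at its lowest located minimum; both levels on geometries from B3LYP-D3(BJ)/def2-SVP.

From B3LYP/def2-SVP to B3LYP-D3(BJ)/def2-SVP this step's barrier goes from 34.8 kcal/mol to 35.6 kcal/mol: by +0.8 kcal/mol. The 153 steps of its class computed alike show -0.1 kcal/mol in the median for that change, eight of ten between -0.5 kcal/mol and +0.7 kcal/mol: this step lies over the upper end of that span. A small median move, -0.1 kcal/mol: on a next step of this class computed alike allow for 0.8 kcal/mol around the barrier at B3LYP/def2-SVP with the median added: so near the sum came to the barrier at B3LYP-D3(BJ)/def2-SVP in eight of ten or more of these steps. Held against this step: the sum, 34.7 kcal/mol, lies 0.9 kcal/mol from the barrier at B3LYP-D3(BJ)/def2-SVP, 35.6 kcal/mol: outside the allowance.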